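The forecaster could see the drawn structures, the bonds that change, the level and the medium, and it could see no number of the calculation. It could not see the shape of the saddle point or its height. The step is drawn as `CCC[C:9]#[N+:6][S-:7].C[Se][CH:4]=[CH2:2]>>CCC[C:9]1=[N:6][S:7][CH2:2][C@@H:4]1[Se]C`. As drawn, from left to right, this step is a 1,3-dipolar cycloaddition of a nitrile sulfide to an alkene. Partner A is `CCC[C:9]#[N+:6][S-:7]`, which bears N6, S7 and C9, and partner B is `[CH2:2]=[CH:4][Se]C`, which bears C2 and C4.

In partner A, C9 carries a propyl chain and is joined to N6, and N6 is joined to the terminal S7. In partner B, C4 bears the methylselanyl group and C2 is the methylene end of the double bond. Two bonds form, C9-C4 and S7-C2. The product holds a five-membered ring of three carbons, one nitrogen and one sulfur.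

The forecaster reasoned that the sulfur end of the dipole would be large and soft. It reasoned that S7-C2 should therefore stand longer at the transition state than C9-C4, a bond between two smaller atoms. The forecaster pictured the carbon-carbon contact as the one that would carry the main orbital overlap. The forecaster argued that the selanyl group on C4 would push density toward C2. That should make C2 the natural partner for the electrophilic carbon C9, and the path as drawn should therefore be poorly matched. The forecaster judged that this mismatch would keep the sulfur-carbon contact the longer of the two. The forecaster reasoned that this nitrile sulfide would be unstable and this step strongly downhill, so the transition state should be early. Both forming bonds should then be long at that point. The entropic penalty of bringing two molecules together should enter the free-energy barrier as well. The forecaster concluded with one figure for that barrier and one for each forming bond.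

The path has a single stage, and the saddle point has a single imaginary frequency of 349i cm-1. The optimised structure has C9-C4 at 2.27 Å at the transition state, and the forecast of 2.30 Å for C9-C4 came out 0.03 Å too long, which counts as a hit. For the sulfur end, the calculation places S7-C2 at 2.67 Å; the forecast of 2.60 Å for S7-C2 came out 0.07 Å too short, which counts as a hit. The product end of the path has C9-C4 at 1.52 Å at the product end of the path and S7-C2 at 1.85 Å.

How far the bonds have come is the next question. By bond order is meant the Wiberg bond order in the IAO basis, by charge the IAO charge, at B3LYP-D3(BJ)/def2-SVP. The saddle point carries a bond order of 0.28 for C9-C4 at the transition state and a bond order of 0.30 for S7-C2. Inside the partners, the calculation has a bond order of 2.19 for C9-N6 and a bond order of 1.65 for C4-C2. C9-C4 stands at 28% of its change in bond order, and S7-C2 stands at 29% of its change in bond order. S7-C2 and C9-C4 are about equally far along at the transition state. The two forming bonds have made 29% of their change in bond order on average at the transition state. The blind forecast that the transition state would be early holds: the transition state is early. Along the imaginary mode, C9-C4 makes up 75% of the stretching of the two forming bonds in the imaginary mode, and S7-C2 makes up 25% of the stretching of the two forming bonds in the imaginary mode.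

The energies come next. What follows is free energy (harmonic, 1 M) at ωB97M-V/def2-TZVP on geometries from B3LYP-D3(BJ)/def2-SVP in the gas phase wherever nothing else is named, with each barrier counted from the separated molecules. For the frontier orbitals of the separated partners, the gap from the HOMO of partner A to the LUMO of partner B at B3LYP-D3(BJ)/def2-SVP, 5.6 eV, and the gap from the HOMO of partner B to the LUMO of partner A at B3LYP-D3(BJ)/def2-SVP, 5.4 eV, are about the same. In the charge of the saddle point, partner A has given up 0.06 e of charge at the transition state, and partner B has taken up 0.06 e of charge at the transition state. The 14.3 kcal/mol of electronic energy to distort partner A, the 8.3 kcal/mol of electronic energy to distort partner B and the electronic interaction energy of -18.1 kcal/mol between them add up to the barrier of 4.5 kcal/mol in electronic energy above the separated molecules at B3LYP-D3(BJ)/def2-SVP in the gas phase. The whole step comes with a reaction energy of -36.0 kcal/mol in free energy (harmonic, 1 M) between the separate, relaxed molecules of the two sides at ωB97M-V/def2-TZVP//B3LYP-D3(BJ)/def2-SVP in the gas phase.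

Going from the gas phase to the SMD (solvation model based on density) continuum model of toluene at B3LYP-D3(BJ)/def2-SVP, in electronic energy, raises the barrier, counted from the separated molecules, by 2.5 kcal/mol. Going from the gas phase to the SMD (solvation model based on density) continuum model of acetonitrile at B3LYP-D3(BJ)/def2-SVP, in electronic energy, raises the barrier, counted from the separated molecules, by 4.2 kcal/mol. Last comes the height of the barrier across the methods. Keeping the structures of the saddle point and of the minima on both sides as B3LYP-D3(BJ)/def2-SVP gave them, the barrier in free energy (harmonic, 1 M) above the separated molecules in the gas phase is 15.7 kcal/mol at B3LYP-D3(BJ)/def2-SVP, 15.7 kcal/mol at B3LYP-D3(BJ)/6-31G(d), 18.3 kcal/mol at B3LYP-D3(BJ)/def2-TZVP, 20.0 kcal/mol at ωB97X-D/def2-SVP and 20.1 kcal/mol at ωB97M-V/def2-TZVP. The blind forecast of 20.0 kcal/mol for the barrier in free energy (harmonic, 1 M) above the separated molecules at ωB97M-V/def2-TZVP//B3LYP-D3(BJ)/def2-SVP in the gas phase came out 0.1 kcal/mol too low, which counts as a hit.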